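The bonds to be made and broken are those of `Brc1ccc([C:5]2=[CH:8][CH2:3][S:2][CH:1]=[CH:6]2)cc1>>Brc1ccc(/[C:5]([CH:8]=[CH2:3])=[CH:6]/[CH:1]=[S:2])cc1`. S2-C3 breaks, and the product holds no bond between atoms that stand apart in the reactant. On the drawn structures, S2-C1 rises to a double bond, C3-C8 rises to a double bond and C5-C6 rises to a double bond, while C8-C5 drops to a single bond and C6-C1 drops to a single bond. The reactant is a six-membered ring of S2, C1, C6, C5, C8 and C3, with the bromophenyl group on C5. The product is an open chain, with a methylene end at C3 and sulfur at the other end, on C1.

The step drawn here, read from left to right, is a six-electron ring opening of a 2H-thiopyran, in which the bond from sulfur to the saturated ring carbon breaks, to an open-chain thiocarbonyl compound with a cis middle double bond.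

The saddle point between these structures and the minima on both sides were optimised at B3LYP-D3(BJ)/def2-SVP. Two further levels, B3LYP-D3(BJ)/6-31G(d) and B3LYP-D3(BJ)/def2-TZVP, enter as single points on those geometries. This leaves three questions for the present case. How high is the barrier to opening the ring at each level? What energy separates the chain from the ring? And how far apart do the levels place the barrier?

What follows is electronic energy at B3LYP-D3(BJ)/def2-SVP in the gas phase wherever nothing else is named, with each barrier counted from the reactant at its lowest located minimum. The path from the ring to the chain passes a barrier in electronic energy above the reactant at its lowest located minimum at B3LYP-D3(BJ)/def2-SVP in the gas phase that comes to 22.7 kcal/mol. The first of the two single-point levels gives a barrier in electronic energy above the reactant at its lowest located minimum at B3LYP-D3(BJ)/6-31G(d)//B3LYP-D3(BJ)/def2-SVP in the gas phase that comes to 22.2 kcal/mol. The second gives a barrier in electronic energy above the reactant at its lowest located minimum at B3LYP-D3(BJ)/def2-TZVP//B3LYP-D3(BJ)/def2-SVP in the gas phase that comes to 23.1 kcal/mol.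

Now the end of the path, where the open chain stands against the ring. The calculation assigns the step a reaction energy in electronic energy between the reactant and the product, each at its lowest located minimum at B3LYP-D3(BJ)/def2-SVP in the gas phase that comes to 14.5 kcal/mol. The first single-point level yields a reaction energy in electronic energy between the reactant and the product, each at its lowest located minimum at B3LYP-D3(BJ)/6-31G(d)//B3LYP-D3(BJ)/def2-SVP in the gas phase that comes to 13.1 kcal/mol. The second yields a reaction energy in electronic energy between the reactant and the product, each at its lowest located minimum at B3LYP-D3(BJ)/def2-TZVP//B3LYP-D3(BJ)/def2-SVP in the gas phase that comes to 14.0 kcal/mol.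

What remains is the barrier level against level, for this one saddle point, with the geometry's own level as the reference. Going from B3LYP-D3(BJ)/def2-SVP to B3LYP-D3(BJ)/6-31G(d)//B3LYP-D3(BJ)/def2-SVP, in electronic energy in the gas phase, moves the barrier, counted from the reactant at its lowest located minimum, by 0.5 kcal/mol, which counts as about the same. In the same way, going from B3LYP-D3(BJ)/def2-SVP to B3LYP-D3(BJ)/def2-TZVP//B3LYP-D3(BJ)/def2-SVP, in electronic energy in the gas phase, moves the barrier, counted from the reactant at its lowest located minimum, by 0.4 kcal/mol, which counts as about the same. Outside that comparison, ωB97M-V/def2-TZVP, which benchmarks usually find more accurate, gives this step a barrier of 30.8 kcal/mol and a reaction energy of +19.8 kcal/mol on the same geometries.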